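Student: When these two molecules join into a ring, does one new bond get going before the other?

Tutor: Put it sharply: at the top of the climb, which new bond has come further, and how high is that top? Start from the drawing: `[CH:8]#[N+:2][CH2-:7].C[C@@H](F)[CH:4]=[O:3]>>C[C@@H](F)[C@@H:4]1[CH:8]=[N:2][CH2:7][O:3]1`.

The step drawn here, read from left to right, is a 1,3-dipolar cycloaddition of a nitrile ylide to a carbonyl group.

Partner A is `[CH:8]#[N+:2][CH2-:7]`, which bears N2, C7 and C8, and partner B is `C[C@@H](F)[CH:4]=[O:3]`, which bears O3 and C4.

Now read the labels across the arrow. C8 ends up joined to C4, and C7 ends up joined to O3. Two bonds form, C8-C4 and C7-O3, while N2-C8 drops from a triple to a double bond and C4-O3 drops to a single bond. The product, `C[C@@H](F)[C@@H]1C=NCO1`, holds a five-membered ring.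

Look next at what sits on the reacting atoms. As drawn, N2 bears a positive formal charge and C7, a methylene end, a negative one. C8 is the carbon triple-bonded to N2 and carries one hydrogen. C4 carries a side-chain carbon with a fluorine and a methyl group. Do the two new bonds grow at one pace? And which partner hands electrons to the other?

Take the geometry. The optimised saddle point has C8-C4 at 2.09 Å and C7-O3 at 2.56 Å at the transition state. The product end has C8-C4 at 1.51 Å at the product end of the path and C7-O3 at 1.43 Å.

How far has each bond come? Charges are IAO charges and bond orders are Wiberg bond orders in the IAO basis, at B3LYP-D3(BJ)/def2-SVP. In these terms, C8-C4 has made 37% of its change in bond order at the transition state, and C7-O3 has made 15% of its change in bond order. At the transition state, C7-O3 is less advanced than C8-C4. Along the whole path, the saddle point is early.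

Now the electrons. Partner A has given up 0.28 e of charge at the transition state, and partner B has taken up 0.28 e of charge at the transition state. Among the frontier orbitals, the gap from the HOMO of partner B to the LUMO of partner A at B3LYP-D3(BJ)/def2-SVP, 6.9 eV, is larger than the gap from the HOMO of partner A to the LUMO of partner B at B3LYP-D3(BJ)/def2-SVP, 4.5 eV.

What does it cost to bend each partner into shape? Unless something else is named, an energy here is an electronic energy at ωB97M-V/def2-TZVP on geometries from B3LYP-D3(BJ)/def2-SVP in the gas phase and a barrier is counted from the complex of the two partners. For the bending itself, the electronic distortion energy of partner A at B3LYP-D3(BJ)/def2-SVP in the gas phase, 7.7 kcal/mol, and that of partner B, 7.2 kcal/mol, are about the same. Against that cost stands an electronic interaction energy of -18.5 kcal/mol between the two distorted partners at the transition state at B3LYP-D3(BJ)/def2-SVP in the gas phase.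

So how high is the top? The calculation gives a barrier of 3.2 kcal/mol at ωB97M-V/def2-TZVP//B3LYP-D3(BJ)/def2-SVP in the gas phase, in electronic energy, above the complex of the two partners. And where does the step end? The path closes with a -58.5 kcal/mol reaction energy at ωB97M-V/def2-TZVP//B3LYP-D3(BJ)/def2-SVP in the gas phase, in electronic energy, between the minima at the two ends of the path.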